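We have two bonds to make and one to break in `C=[CH:3][N:4](C)C.ON[CH:5]=[CH2:7]>>C=[CH:3][CH:5](NO)[CH2:7][N:4](C)C`. C3-C5 is a new bond. N4-C7 is a new bond as well. N4-C3 breaks, and C5-C7 drops to a single bond.

Let us read the structures off the board. The first reactant, `C=[CH:3][N:4](C)C`, has a dimethylamino group on C3, joined through N4, and C3 also carries a terminal methylene through a double bond. The second reactant, `[CH2:7]=[CH:5]NO`, has its double bond between C5 and C7; C5 bears the hydroxyamino group and C7 is the terminal methylene. In the product, `C=[CH:3][CH:5]([CH2:7][N:4](C)C)NO`, C5 has three neighbours besides its hydrogen: the nitrogen of the hydroxyamino group, C3 with its double bond still in place, and C7, which now carries the dimethylamino group through N4. So the bond between C3 and N4 is split, and its two ends go onto the two carbons of the double bond in the second reactant: C3 onto C5, N4 onto C7. At the transition state the reacting atoms C3, N4, C7 and C5 make a ring of four atoms.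

Three things are open on our board. How high is that transition state? Where along the path does it lie? And do the bonds change together or one after the other?

We settle the convention on the board: the level is B3LYP-D3(BJ)/def2-SVP in the gas phase and the energies are given in electronic energy, unless something else is named; a barrier is counted from the complex of the two partners. Where we speak of bonds, the bond orders are of Wiberg's kind, in the IAO basis.

Let us take the height. The climb comes out as a barrier in electronic energy above the complex of the two partners at B3LYP-D3(BJ)/def2-SVP in the gas phase that comes to 68.1 kcal/mol. Beside it we write a barrier in electronic energy above the complex of the two partners at ωB97M-V/def2-TZVP//B3LYP-D3(BJ)/def2-SVP in the gas phase that comes to 64.8 kcal/mol.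

And where does the saddle point stand? The transition state lies at 37% of the stretch of the path in which the bonds change, and judged by how far the bond changes have come, the transition state is central.

Now we walk along the path and stop to look at the ring of four atoms. We keep our eyes on N4, the atom that has C3 as its partner in one drawn structure and C7 in the other, and we read three bonds: C3-C5, N4-C7 and N4-C3. 50% into the stretch of the path in which the bonds change, the electronic energy at B3LYP-D3(BJ)/def2-SVP in the gas phase stands at 67.2 kcal/mol above the complex of the two partners; C3-C5 is 2.13 Å long (bond order 0.43), N4-C7 is 1.55 Å long (0.85), N4-C3 is 1.54 Å long (0.85).

Back to our question of sequence: which bond moves when? As for the bonds on N4 and the new carbon-carbon bond, along the path N4-C7 changes before C3-C5, and along the path N4-C7 changes before N4-C3.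

One more stop goes on the board, and we read the same three bonds there. What is left of N4-C3, and what do C3-C5 and N4-C7 look like?

99% into the stretch of the path in which the bonds change, the electronic energy at B3LYP-D3(BJ)/def2-SVP in the gas phase stands at 23.3 kcal/mol above the complex of the two partners; C3-C5 is 1.55 Å long (bond order 0.98), N4-C7 is 1.45 Å long (0.99), N4-C3 is 2.14 Å long (0.13).

At 99% of that stretch the path is not yet at its end: the energy there lies 26.8 kcal/mol above the minimum at the product end of the path.

The calculation arrives at a -3.5 kcal/mol reaction energy in electronic energy between the minima at the two ends of the path at B3LYP-D3(BJ)/def2-SVP in the gas phase.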